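`C[C:8](=[CH2:6])[C:9](F)=[CH2:5].COC(OC)[CH:3]=[O:2]>>COC(OC)[C@H:3]1[CH2:5][C:9](F)=[C:8](C)[CH2:6][O:2]1`

`C[C:8](=[CH2:6])[C:9](F)=[CH2:5].FC(F)[CH:3]=[O:2]>>C[C:8]1=[C:9](F)[CH2:5][C@@H:3](C(F)F)[O:2][CH2:6]1`

One class holds both reactions shown: taken from left to right as drawn, either one is a hetero-Diels-Alder reaction of a diene with a heterodienophile.

The dimethoxymethyl member and the difluoromethyl member share one left-hand partner, a diene with the double bonds C8-C6 and C5-C9, a methyl group on C8 and a fluorine atom on C9. The second molecule on the left-hand side of each reaction is an aldehyde, with C3 doubly bonded to O2. The right-hand side of each reaction is one molecule, a six-membered ring of O2, C3, C5, C9, C8 and C6. Two bonds are new there: C5-C3 forms and C6-O2 forms. The double bonds of the left-hand side are gone: C3-O2, C5-C9 and C8-C6 each drops to a single bond. C9-C8, a single bond on the left-hand side, rises to a double bond in the ring. The one group that is changed stands on C3. In the dimethoxymethyl member it is a carbon bearing two methoxy groups and a hydrogen, in the difluoromethyl member a carbon bearing two fluorine atoms and a hydrogen. On both sides this group sits directly on C3, an atom whose bonds change: on the left-hand side on the carbonyl carbon, on the right-hand side on the ring carbon bonded to O2 and C5.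

The four numbers rest on the structures optimised at B3LYP-D3(BJ)/def2-SVP; right-hand side less left-hand side, taken between the separate, relaxed molecules of the two sides: that is either member's reaction energy; only the level changes; the reaction energies stay electronic and in the gas phase; which member has the lower, that is the more negative, reaction energy is said only for differences above 1.0 kcal/mol. At B3LYP/def2-SVP, -26.8 kcal/mol is computed as the reaction energy of the dimethoxymethyl member, -29.7 kcal/mol as that of the difluoromethyl member: a difference of 2.9 kcal/mol, and the difluoromethyl member lies lower. The dimethoxymethyl member has a reaction energy of -32.9 kcal/mol at B3LYP-D3(BJ)/def2-SVP, the difluoromethyl member one of -34.8 kcal/mol, so that the difluoromethyl member lies 1.9 kcal/mol lower. Subtracting the dimethoxymethyl member's reaction energy from the difluoromethyl member's gives the energy of a formal exchange: the difluoromethyl member's reaction forwards, the dimethoxymethyl member's backwards. Putting B3LYP-D3(BJ)/def2-SVP in place of B3LYP/def2-SVP shifts the dimethoxymethyl member's reaction energy by -6.1 kcal/mol and the difluoromethyl member's by -5.1 kcal/mol: the difference goes from -2.9 kcal/mol to -1.9 kcal/mol, a change of 1.0 kcal/mol. Within the class (1,499 counted pairs from 1,358 reactions), the median sizes are 6.8 kcal/mol for the shift of a reaction energy and 0.4 kcal/mol for the change of a difference; in eight pairs out of ten the change stays at 1.3 kcal/mol or less; a lower member can be named at B3LYP/def2-SVP in 1,148 pairs: at B3LYP-D3(BJ)/def2-SVP the same member is lower in 1,013, the other in 6, and the call is too close in 129; this pair is one of the pairs counted for the class. Given a further pair from this class, estimate the difference at B3LYP-D3(BJ)/def2-SVP by the one at B3LYP/def2-SVP; eight times out of ten the two lie within 1.3 kcal/mol; in 1,013 of the 1,148 ranked pairs the lower member stays the same; one reaction energy alone shifts by 6.8 kcal/mol in the median, at least double the 0.4 kcal/mol of a difference; the 1.3 kcal/mol reflects how the differences scatter, not how accurate either level is. This pair's own difference changes by 1.0 kcal/mol between the two settings, within the rule's 1.3 kcal/mol; and the difluoromethyl member keeps the lower reaction energy from B3LYP/def2-SVP to B3LYP-D3(BJ)/def2-SVP.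

How often such an estimate holds was counted on some computed cases of the class; for further cases it may hold less often.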